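`C#[C:5][N:9](C)[C:2](C)=[O:1]`

Question: to make C5-O1 and break N9-C5 in `C#[C:5][N:9](C)[C:2](C)=[O:1]>>C#[C:5][O:1]/[C:2](C)=[N:9]/C`, what has to change at the reacting atoms?

The steps of one class all share one pattern of changing bonds between the same elements; in this step a carbon-oxygen bond forms, a carbon-nitrogen bond breaks, a carbon-nitrogen single bond becomes a double bond and a carbon-oxygen double bond becomes a single bond; the members are steps that start from one molecule, taken from two public data sets and computed anew. Of a structure only the changing bonds, and which of them have an atom in common, decide on membership; 10 non-hydrogen atoms is the largest member's size.

Answer: C5-O1 forms and N9-C5 breaks, which takes the ethynyl group off N9 and places it on O1. N9-C2 rises to a double bond, and C2-O1 drops to a single bond. The reactant is an amide whose nitrogen N9 carries three carbon groups: the ethynyl group through C5, a methyl group, and the acetyl group through C2. C2 bears a methyl group and a double bond to O1, and O1 bears nothing else. C5 is the inner carbon of the ethynyl group, joined by a triple bond to the terminal carbon, which bears the one hydrogen of that group. Neither molecule carries a formal charge as drawn. At the saddle point C5, N9, C2 and O1 form a ring of four atoms. The product is an imidate: O1 now bears C2 and C5 through single bonds, N9 bears its methyl group and a double bond to C2, and C2 bears its methyl group, O1 and N9.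

In this class one molecule passes through the saddle point; level, geometries and harmonic frequencies: B3LYP-D3(BJ)/def2-SVP, gas phase; both barriers count from the minimum at the reactant end of the path. A barrier with zero-point energy is the electronic barrier plus the change in the energy that vibrations retain at absolute zero. This step's barrier goes from 59.4 kcal/mol in electronic energy to 57.5 kcal/mol with zero-point energy: by -1.9 kcal/mol. Over 111 counted steps of the class: a median correction of -2.5 kcal/mol, -2.8 kcal/mol to -1.6 kcal/mol for four in five; this step's correction lies inside that range. With only the electronic barrier of a further step in hand: take off 2.5 kcal/mol, keep 0.9 kcal/mol as margin; at least four of five counted steps lay inside. What the median correction gives here, 56.9 kcal/mol, misses the computed 57.5 kcal/mol by 0.6 kcal/mol: inside the margin.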